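Read as drawn, the structures place a carbonyl group next to one reacting carbon and a sulfonyl group next to the other: `CC(=O)[CH:9]=[N+:2]=[N-:3].O=S(=O)(c1ccc(Cl)cc1)[C:8]#[N:7]>>CC(=O)[C@@H:9]1[N:2]=[N:3][N:7]=[C:8]1S(=O)(=O)c1ccc(Cl)cc1`. The step drawn here, read from left to right, is a 1,3-dipolar cycloaddition of a diazo compound to a cyano group. On the left stand two separate molecules. The first, `CC(=O)[CH:9]=[N+:2]=[N-:3]`, carries an acetyl group on C9, the carbon end of the chain C9, N2, N3; N2 bears a formal positive charge and N3 a formal negative charge. The second, `O=S(=O)(c1ccc(Cl)cc1)[C:8]#[N:7]`, is a sulfonyl cyanide: its cyano carbon C8 is bonded directly to the sulfur of a sulfonyl group, whose other substituent is a benzene ring with chlorine para to sulfur. On the right stands one neutral molecule, `CC(=O)[C@@H:9]1[N:2]=[N:3][N:7]=[C:8]1S(=O)(=O)c1ccc(Cl)cc1`, with a five-membered ring of two carbon and three nitrogen atoms. Two new bonds close that ring: C9-C8 joins the two carbons, and N3-N7 joins the two terminal nitrogens. C9, N2 and N3 of the ring come from the diazo compound, C8 and N7 from the cyanide. C9-N2 drops to a single bond. C8-N7, a triple bond on the left, is a double bond on the right. No bond between two atoms is gone outright, and the formal charges on N2 and N3 are absent from the product. C9 has four different substituents on the right and is drawn as one enantiomer. Geometries, harmonic frequencies and energies are all computed at B3LYP-D3(BJ)/def2-SVP in the gas phase; both reaction energies are differences between the separate, relaxed molecules of the two sides, product side less reactant side; in this class two molecules become one. The correction of this step is +3.3 kcal/mol: its reaction energy is -13.3 kcal/mol in electronic energy and -10.0 kcal/mol with zero-point energy. The correction is a change in zero-point energy, the energy that every vibration keeps even at absolute zero: one molecule made from two has more vibrations than the two had together. Over all 22,029 computed steps in which two molecules become one, whatever their class, none larger than 28 non-hydrogen atoms, the median correction is +4.5 kcal/mol, four in five from +3.4 kcal/mol to +5.6 kcal/mol; for a similar step of a class not counted here: add 4.5 kcal/mol to its electronic reaction energy; margin 1.1 kcal/mol. That margin comes from the classes counted, most of them cycloadditions, and holds less often outside them. Counting this class alone, 63 steps give a median correction of +4.0 kcal/mol, four in five between +3.2 kcal/mol and +4.6 kcal/mol; the step told here stands inside that range. On a further step of the class the estimate of the reaction energy with zero-point energy is its electronic reaction energy plus 4.0 kcal/mol, give or take 0.8 kcal/mol, that range's farthest reach from its median; such a margin covers the correction alone and says nothing of how accurate either reaction energy is. The coarser rule, worked on this step, gives -8.8 kcal/mol where the calculation has -10.0 kcal/mol: 1.2 kcal/mol apart, outside the coarser rule's margin of 1.1 kcal/mol. With the class's median instead, -13.3 kcal/mol plus 4.0 kcal/mol makes -9.3 kcal/mol, 0.7 kcal/mol away from the computed -10.0 kcal/mol, inside the class's margin of 0.8 kcal/mol; here the class's rule comes nearer.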